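The question is how the four cycloaddition paths open to `C=C/C=C\C#N` and `O=C/C=C/Cl` compare, both in their barriers and in the make-up of their transition states.

As drawn, the cyano group of `N#C/[CH:8]=[CH:1]\[CH:2]=[CH2:9]` sits on C8, one end of the four-carbon chain C8, C1, C2, C9, while the other end, C9, is a methylene end with no substituent. In `O=C/[CH:3]=[CH:4]/Cl` the formyl group sits on C3 and the chlorine on C4, one on each carbon of the double bond.

Two bonds form in every path, and there are two ways to pair the ends. In the ortho pairing C9-C4 and C8-C3 form, which joins the cyano-bearing carbon to the formyl-bearing carbon. In the meta pairing C9-C3 and C8-C4 form, which joins the cyano-bearing carbon to the chlorine-bearing carbon. Along the chain, C2-C1 rises to a double bond, while C9-C2 and C1-C8 drop to single bonds. C3-C4 drops to a single bond as well. Each pairing goes by two names, exo and endo, with the same bonds and a different product. The exo ortho path leads to `N#C[C@@H]1C=CC[C@@H](Cl)[C@@H]1C=O`, the endo meta path to `N#C[C@@H]1C=CC[C@@H](C=O)[C@@H]1Cl`, the endo ortho path to `N#C[C@@H]1C=CC[C@H](Cl)[C@H]1C=O` and the exo meta path to `N#C[C@@H]1C=CC[C@H](C=O)[C@H]1Cl`. In all four the reacting atoms form a ring of six atoms at the transition state, with the formyl group s-cis to the reacting double bond beside it.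

The forecaster reasoned that the formyl group would polarise the alkene and leave C4 as the electrophilic terminus. The forecaster mistakenly reasoned that the cyano group would leave C9 as the more nucleophilic terminus, whereas this π acceptor makes C9 the electrophilic one. On that premise, the forecaster judged that C9 with C4 would be the matched pairing, and that both meta paths would sit higher. The forecaster expected that overlap between the formyl group and the diene would place endo below exo within each pairing. The forecaster expected that the order would run endo ortho, exo ortho, endo meta, exo meta.

Energies are given in electronic energy at ωB97M-V/def2-TZVP//B3LYP-D3(BJ)/def2-SVP in the gas phase, unless something else is named, and a barrier is counted from the separated molecules. On the four barriers, the blind forecast that the barriers would rise in the order the endo ortho path, the exo ortho path, the endo meta path and the exo meta path does not hold: in rising order of the barrier in electronic energy above the separated molecules at ωB97M-V/def2-TZVP//B3LYP-D3(BJ)/def2-SVP in the gas phase: the endo ortho path, 21.9 kcal/mol; the endo meta path, 23.5 kcal/mol; the exo meta path, 25.8 kcal/mol, and the exo ortho path, 25.8 kcal/mol, about the same.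

What do the four transition states look like? The bond orders are of Wiberg's kind, in the IAO basis, at B3LYP-D3(BJ)/def2-SVP.

Take the exo ortho path, with C9-C4 and C8-C3 in the making. C9-C4 has made 48% of its change in bond order at the transition state of the exo ortho path, and C8-C3 has made 25% of its change in bond order. At the transition state of the exo ortho path, C9-C4 is further along than C8-C3. The geometry's own level gives this path a barrier on the exo ortho path of 18.3 kcal/mol in electronic energy above the separated molecules at B3LYP-D3(BJ)/def2-SVP in the gas phase. The whole step comes to a reaction energy on the exo ortho path of -42.7 kcal/mol in electronic energy between the separate, relaxed molecules of the two sides at ωB97M-V/def2-TZVP//B3LYP-D3(BJ)/def2-SVP in the gas phase.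

Turn to the endo meta path, with C9-C3 and C8-C4 in the making. C9-C3 has made 35% of its change in bond order at the transition state of the endo meta path, and C8-C4 has made 37% of its change in bond order. C8-C4 and C9-C3 are about equally far along at the transition state of the endo meta path. This path has a barrier on the endo meta path of 16.8 kcal/mol in electronic energy above the separated molecules at B3LYP-D3(BJ)/def2-SVP in the gas phase. Its whole step comes to a reaction energy on the endo meta path of -41.6 kcal/mol in electronic energy between the separate, relaxed molecules of the two sides at ωB97M-V/def2-TZVP//B3LYP-D3(BJ)/def2-SVP in the gas phase.

The endo ortho path makes the same bonds as the exo ortho path. C9-C4 has made 53% of its change in bond order at the transition state of the endo ortho path, and C8-C3 has made 19% of its change in bond order. C9-C4 is further along than C8-C3 at the transition state of the endo ortho path. Here there is a barrier on the endo ortho path of 14.3 kcal/mol in electronic energy above the separated molecules at B3LYP-D3(BJ)/def2-SVP in the gas phase. The whole step shows a reaction energy on the endo ortho path of -41.7 kcal/mol in electronic energy between the separate, relaxed molecules of the two sides at ωB97M-V/def2-TZVP//B3LYP-D3(BJ)/def2-SVP in the gas phase.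

The exo meta path makes the same bonds as the endo meta path. C9-C3 has made 34% of its change in bond order at the transition state of the exo meta path, and C8-C4 has made 36% of its change in bond order. At the transition state of the exo meta path, C8-C4 and C9-C3 are about equally far along. This path shows a barrier on the exo meta path of 18.8 kcal/mol in electronic energy above the separated molecules at B3LYP-D3(BJ)/def2-SVP in the gas phase. For the whole step there is a reaction energy on the exo meta path of -40.7 kcal/mol in electronic energy between the separate, relaxed molecules of the two sides at ωB97M-V/def2-TZVP//B3LYP-D3(BJ)/def2-SVP in the gas phase.

Now set the two endo paths side by side. The endo ortho path is favoured over the endo meta path, of the paths computed, and the barrier in electronic energy above the separated molecules at ωB97M-V/def2-TZVP//B3LYP-D3(BJ)/def2-SVP in the gas phase of the endo ortho path lies 1.6 kcal/mol below that of the endo meta path. The spread comes to a range of 3.9 kcal/mol between the lowest and the highest value of the barrier in electronic energy above the separated molecules at ωB97M-V/def2-TZVP//B3LYP-D3(BJ)/def2-SVP in the gas phase in the series.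

Where do these saddle points stand on the way from the two molecules to the ring? In the calculation, the transition state is early in all four paths. How evenly the two new bonds are developing is the remaining question. In rising order of the synchronicity at the transition state: the endo ortho path, 0.52; the exo ortho path, 0.69; the endo meta path, 0.96, and the exo meta path, 0.98, about the same.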